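The bonds to be made in `[Cl:8][C:6][Cl:9].CC(C)(c1ccc(Cl)cc1)[C:4]#[CH:3]>>CC(C)(c1ccc(Cl)cc1)[C:4]1=[CH:3][C@:6]1([Cl:8])[Cl:9]` are C6-C3 and C6-C4, and the drawing marks no bond to break. As drawn, from left to right, this step is an addition of a singlet carbene to an alkyne (a cyclopropene forms). On the left stand two molecules. One is `[Cl:8][C:6][Cl:9]`, dichlorocarbene: C6 is bonded to Cl8 and Cl9 and to nothing else, which gives it two bonds and no hydrogen. The other is `[CH:3]#[C:4]C(C)(C)c1ccc(Cl)cc1`, a terminal alkyne with a triple bond between C3 and C4. C3 is the open end of the chain and bears one hydrogen. C4 bears a carbon with no hydrogen on it, whose four bonds go to C4, to two methyl groups and to a phenyl ring. That ring has a chlorine para to the point of attachment. The two alkyne carbons are unlike as drawn, one with a hydrogen and the other with this branched carbon group. On the right stands a single molecule, `CC(C)([C:4]1=[CH:3][C:6]1([Cl:8])[Cl:9])c1ccc(Cl)cc1`, with a three-membered ring in it. The ring atoms are C3, C4 and C6. Each new bond starts at C6, the one carbon that comes from the carbene, and ends at one of the alkyne carbons. C6 has four bonds on this side: to C3, to C4, to Cl8 and to Cl9. C3-C4 drops to a double bond, and one of the three links between those two carbons is gone.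

Both levels are run on one set of geometries, from B3LYP-D3(BJ)/def2-SVP; each reaction energy is taken between the separate, relaxed molecules of the two sides; the comparison is of electronic energies in the gas phase. At B3LYP-D3(BJ)/def2-SVP this step's reaction energy is -74.5 kcal/mol; at ωB97M-V/def2-TZVP it is -68.4 kcal/mol: a shift of +6.1 kcal/mol. For this class (239 counted steps), shifts run from +5.0 kcal/mol to +7.3 kcal/mol in eight cases of ten, with a median of +6.1 kcal/mol; among those counted, this step lies inside that span. Given a further step of the class, its reaction energy at B3LYP-D3(BJ)/def2-SVP plus 6.1 kcal/mol stands for the one at ωB97M-V/def2-TZVP, usually to within 1.2 kcal/mol (how far the span above reaches from its median); what the margin covers is the shift's spread among the counted steps, not the error of either level. Worked on this step, -74.5 kcal/mol plus 6.1 kcal/mol makes -68.4 kcal/mol: the value at ωB97M-V/def2-TZVP, to the tenth.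

How often such an estimate holds was counted on some computed cases of the class; for further cases it may hold less often.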